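Which bonds have to go in `CCOC(=O)[C:5]1=[CH:10][CH:3]=[C:6](C)[CH2:2][S:7](=O)(=O)[CH2:8]1>>CCOC(=O)[C:5](/[CH:10]=[CH:3]\[C:6](C)=[CH2:2])=[CH2:8].O=[S:7]=O`? Two bonds break, C2-S7 and C8-S7, and no new link between separate atoms appears. You start from a seven-membered ring of C5, C10, C3, C6, C2, S7 and C8, with the ester group on C5 and a methyl group on C6. And what about the carbon chain? C2-C6 rises to a double bond, C3-C10 rises to a double bond and C5-C8 rises to a double bond, and then C6-C3 drops to a single bond and C10-C5 drops to a single bond. The step drawn here, read from left to right, is a cheletropic loss of sulfur dioxide from a 2,7-dihydrothiepine 1,1-dioxide to a hexa-1,3,5-triene whose middle double bond is cis along the chain.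

The saddle point and the minima on both sides were optimised at B3LYP-D3(BJ)/def2-SVP in gas phase, and every other level here is a single point on those structures. So what is open? How high is the barrier at each level, and how far apart do the levels put it? What does the whole step cost at each of them?

One note before the numbers: the level is B3LYP-D3(BJ)/def2-SVP in the gas phase and the energies are given in electronic energy, unless something else is named; a barrier is counted from the reactant at its lowest located minimum. At the level of the optimisation itself, the calculation finds a barrier in electronic energy above the reactant at its lowest located minimum at B3LYP-D3(BJ)/def2-SVP in the gas phase that comes to 21.6 kcal/mol. Next comes the first single point, with a barrier in electronic energy above the reactant at its lowest located minimum at B3LYP/6-31G(d)//B3LYP-D3(BJ)/def2-SVP in the gas phase that comes to 22.2 kcal/mol. And the other one? There you meet a barrier in electronic energy above the reactant at its lowest located minimum at ωB97M-V/def2-TZVP//B3LYP-D3(BJ)/def2-SVP in the gas phase that comes to 37.8 kcal/mol.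

Now look at the other side of the step: what lies between the ring and the two products? The optimisation level yields a reaction energy in electronic energy between the separate, relaxed molecules of the two sides at B3LYP-D3(BJ)/def2-SVP in the gas phase that comes to 22.4 kcal/mol. The first single point brings a reaction energy in electronic energy between the separate, relaxed molecules of the two sides at B3LYP/6-31G(d)//B3LYP-D3(BJ)/def2-SVP in the gas phase that comes to 15.4 kcal/mol. The second brings a reaction energy in electronic energy between the separate, relaxed molecules of the two sides at ωB97M-V/def2-TZVP//B3LYP-D3(BJ)/def2-SVP in the gas phase that comes to 28.0 kcal/mol.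

How do the barriers stand against the level of the optimisation? Take the single points in the same order: in electronic energy in the gas phase, the change from B3LYP-D3(BJ)/def2-SVP to B3LYP/6-31G(d)//B3LYP-D3(BJ)/def2-SVP moves the barrier, counted from the reactant at its lowest located minimum, by 0.6 kcal/mol, which counts as about the same. For the remaining level, in electronic energy in the gas phase, the change from B3LYP-D3(BJ)/def2-SVP to ωB97M-V/def2-TZVP//B3LYP-D3(BJ)/def2-SVP raises the barrier, counted from the reactant at its lowest located minimum, by 16.2 kcal/mol.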